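`O=[C:9]1NC[CH2:7][NH:3]1`

The reacting atoms are direct neighbours in a five-membered cyclic urea, with a carbonyl group on one side of N3 and a methylene carbon on the other: `O=[C:9]1NC[CH2:7][NH:3]1>>O=[C:9]1NC[CH-:7][NH2+:3]1`. A class here gathers steps in which the same bonds change; in this step a hydrogen-nitrogen bond forms and a carbon-hydrogen bond breaks; its fellow members are steps that start from one molecule, from two public data sets, recomputed here. Membership goes by the changing bonds and by which of them share an atom, not by what else the molecule bears; the largest member has 9 non-hydrogen atoms.

Ring first, for my own reference: the carbonyl carbon C9, then N3, C7, a second methylene carbon, and a second nitrogen that closes back onto C9. Both nitrogens are bonded to C9, and that is what makes the molecule a urea. N3 carries one hydrogen and has two ring neighbours, C9 and C7. C7 carries two hydrogens, H7 among them, and its ring neighbours are N3 and the second methylene carbon. The reactant has no formal charges anywhere.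

H7 is the atom to watch. It starts on C7, and the atom that receives it is bonded directly to C7. C7-H7 breaks and N3-H7 forms, all inside the one molecule. What is new in the product, `O=[C:9]1NC[CH-:7][NH2+:3]1`, sits on those two atoms: N3 now bears two hydrogens and a formal positive charge, and C7 bears a single hydrogen and a formal negative charge. The two opposite charges stand on adjacent ring atoms, and the molecule stays neutral overall.

The two barriers are taken from the minimum at the reactant end of the path; one level serves throughout, B3LYP-D3(BJ)/def2-SVP in the gas phase, for geometries and harmonic frequencies too; in this class one molecule passes through the saddle point. The zero-point energy is the vibrational energy left at absolute zero; the saddle point's share less the starting point's is added to the electronic barrier. This step's barrier: 89.2 kcal/mol in electronic energy, 85.4 kcal/mol with zero-point energy; the correction is -3.8 kcal/mol. Over 197 counted steps of the class: a median correction of -3.7 kcal/mol, -4.3 kcal/mol to -3.2 kcal/mol for four in five; this step's correction lies inside that range. With 3.7 kcal/mol taken off, the electronic barrier met the barrier with zero-point energy within 0.6 kcal/mol in at least four of five counted steps; the same serves for a further step of the class. Here: 85.5 kcal/mol with the median correction, 85.4 kcal/mol by the calculation: 0.1 kcal/mol apart, inside the margin.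

How often such an estimate holds was counted on some computed cases of the class; for further cases it may hold less often.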